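I start with what is drawn. The tert-butoxy member is `[N-:4]=[N+:8]=[O:6].CC(C)(C)O[CH:1]=[C:9](C)C>>CC(C)(C)O[C@@H:1]1[O:6][N:8]=[N:4][C:9]1(C)C`. The methoxymethyl member is `[N-:4]=[N+:8]=[O:6].COC[CH:1]=[C:9](C)C>>COC[C@@H:1]1[O:6][N:8]=[N:4][C:9]1(C)C`. I read the alkene carbons. C9 carries two methyl groups in both members. C1 carries the group that varies. In the tert-butoxy member an oxygen sits directly on C1. In the methoxymethyl member a methylene stands between C1 and the oxygen. The partner is nitrous oxide in both. Two bonds form, O6-C1 and N4-C9, and the product ring holds five atoms. C1-C9 drops to a single bond, and so does O6-N8. The change therefore sits on an atom that gains a bond.

From the structures one would expect the oxygen on C1 to push electron density onto C9. The forecaster reasoned that C9 would then attack N4 and that O6 would be well matched with C1. The forecaster thought the methylene would insulate the oxygen in the methoxymethyl member. That alkene should be an ordinary trialkyl alkene with a higher barrier toward this weak dipole. The forecaster expected the tert-butoxy member to have the lower barrier, and it guessed a definite gap.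

Unless something else is named, barriers are counted from the separated molecules and given in electronic energy, in the gas phase, at ωB97M-V/def2-TZVP//B3LYP-D3(BJ)/def2-SVP. On the order of the two barriers, the blind forecast that the tert-butoxy member would have the lower barrier holds: the barrier in electronic energy above the separated molecules at ωB97M-V/def2-TZVP//B3LYP-D3(BJ)/def2-SVP in the gas phase for the methoxymethyl member, 29.3 kcal/mol, is higher than that for the tert-butoxy member, 25.9 kcal/mol. The blind forecast of 5.0 kcal/mol for the gap by which the tert-butoxy member would lie below the other, both barriers taken in electronic energy above the separated molecules at ωB97M-V/def2-TZVP//B3LYP-D3(BJ)/def2-SVP in the gas phase, came out 1.6 kcal/mol too large, which counts as a hit. In the calculation, the barrier in electronic energy above the separated molecules at ωB97M-V/def2-TZVP//B3LYP-D3(BJ)/def2-SVP in the gas phase of the tert-butoxy member lies 3.4 kcal/mol below that of the methoxymethyl member.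

Now I look at each transition state, one bond at a time. By bond order is meant the Wiberg bond order in the IAO basis, by charge the IAO charge, at B3LYP-D3(BJ)/def2-SVP. The varied group stands on C1. The bond to ask about next is O6-C1. The share of its change in bond order that O6-C1 has made at the transition state of the methoxymethyl member, 35%, is larger than that at the transition state of the tert-butoxy member, 25%. Then I turn to N4-C9 and to the charge on N4. The two members are about the same in the share of its change in bond order that N4-C9 has made and the charge on N4, all at the transition state. I stay with the tert-butoxy member and set its two forming bonds side by side: at the transition state of the tert-butoxy member, O6-C1 is less advanced than N4-C9. Where on the path do the two saddle points stand? The transition state is early in both members. Where does the step end? The reaction energy in electronic energy between the separate, relaxed molecules of the two sides at ωB97M-V/def2-TZVP//B3LYP-D3(BJ)/def2-SVP in the gas phase for the tert-butoxy member, -18.6 kcal/mol, is lower than that for the methoxymethyl member, -15.4 kcal/mol.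

Now I read the charges that differ. I begin with the atom that carries the varied group: the charge on C1 at the transition state of the tert-butoxy member, 0.11 e, is more positive than that at the transition state of the methoxymethyl member, -0.09 e. Then I take its partner in the forming bond: the charge on O6 at the transition state of the methoxymethyl member, -0.30 e, is more positive than that at the transition state of the tert-butoxy member, -0.36 e. I finish at the dimethyl carbon: the charge on C9 at the transition state of the methoxymethyl member, 0.06 e, is more positive than that at the transition state of the tert-butoxy member, 0.01 e. Does the charge on C9 at the transition state go along with the barrier in this pair?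

In this pair the lower barrier in electronic energy above the separated molecules at ωB97M-V/def2-TZVP//B3LYP-D3(BJ)/def2-SVP in the gas phase goes with the less positive charge on C9 at the transition state.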